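Look at the two molecules as drawn before you think about any energy. The first is `C/[N+:7]([CH2-:9])=[CH:4]\C#N`: N7 carries a formal positive charge and a methyl group, C9 is a methylene end with a formal negative charge, and C4 bears a cyano group. The second is `FC(F)(F)[CH:5]=[CH2:6]`, an alkene with a trifluoromethyl group on C5 and nothing but hydrogens on C6. What has to happen? C4-C5 forms and C9-C6 forms in the same step, and the product `C[N:7]1[CH2:9][CH2:6][C@H:5](C(F)(F)F)[C@H:4]1C#N` is a five-membered ring with the cyano and trifluoromethyl groups on neighbouring carbons. The transition state considered is the exo one.

How would you estimate the energies with no computer? The forecaster reasoned that the cyano group spreads the negative charge at its terminus and should leave the ylide less reactive. It thought that the trifluoromethyl group offers no conjugation, so the alkene would be only mildly activated. From that pairing a moderate barrier was expected. For the reaction energy, the forecaster argued that trading two pi bonds for two sigma bonds in a saturated ring should release a great deal of energy.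

Now a convention, said once: unless something else is named, an energy here is an electronic energy at ωB97M-V/def2-TZVP on geometries from B3LYP-D3(BJ)/def2-SVP in the gas phase, and a barrier is counted from the separated molecules. For the saddle point you then get a -1.8 kcal/mol barrier in electronic energy above the separated molecules at ωB97M-V/def2-TZVP//B3LYP-D3(BJ)/def2-SVP in the gas phase. On the height of that saddle point, the blind forecast of 15.0 kcal/mol for the barrier in electronic energy above the separated molecules at ωB97M-V/def2-TZVP//B3LYP-D3(BJ)/def2-SVP in the gas phase came out 16.8 kcal/mol too high. The whole step comes with a reaction energy in electronic energy between the separate, relaxed molecules of the two sides at ωB97M-V/def2-TZVP//B3LYP-D3(BJ)/def2-SVP in the gas phase that comes to -66.8 kcal/mol. The blind forecast of -48.0 kcal/mol for the reaction energy in electronic energy between the separate, relaxed molecules of the two sides at ωB97M-V/def2-TZVP//B3LYP-D3(BJ)/def2-SVP in the gas phase came out 18.8 kcal/mol too high.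

Is that the only barrier you can quote for this saddle point? It is one of several. Begin with the kind of energy. Zero-point energy is the vibrational energy that a molecule keeps even in its lowest vibrational state. With it included you have a -0.3 kcal/mol barrier in electronic energy with zero-point energy above the separated molecules at ωB97M-V/def2-TZVP//B3LYP-D3(BJ)/def2-SVP in the gas phase. The next kind is the enthalpy, and there going from electronic energy to enthalpy at B3LYP-D3(BJ)/def2-SVP in the gas phase moves the barrier, counted from the separated molecules, by 0.9 kcal/mol, which counts as about the same. Then comes the free energy, where going from electronic energy to free energy (harmonic, 1 atm) at B3LYP-D3(BJ)/def2-SVP in the gas phase raises the barrier, counted from the separated molecules, by 14.3 kcal/mol. That leaves you with a 12.5 kcal/mol barrier in free energy (harmonic, 1 atm) above the separated molecules at ωB97M-V/def2-TZVP//B3LYP-D3(BJ)/def2-SVP in the gas phase. Treat the low modes differently and the calculation returns a 13.2 kcal/mol barrier in free energy (low modes after Grimme, 1 atm) above the separated molecules at ωB97M-V/def2-TZVP//B3LYP-D3(BJ)/def2-SVP in the gas phase.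

What about the level of theory, on the same geometries? Side by side, the barrier in electronic energy above the separated molecules in the gas phase, always with the saddle point and the minima on both sides as optimised at B3LYP-D3(BJ)/def2-SVP, comes to -5.4 kcal/mol at B3LYP-D3(BJ)/def2-SVP, -1.5 kcal/mol at B3LYP-D3(BJ)/def2-TZVP, -6.1 kcal/mol at PBE0-D3(BJ)/def2-SVP, -0.3 kcal/mol at ωB97X-D/def2-TZVP and -1.8 kcal/mol at ωB97M-V/def2-TZVP. Taking one pair out of that row, set against B3LYP-D3(BJ)/def2-SVP, ωB97X-D/def2-TZVP//B3LYP-D3(BJ)/def2-SVP raises the barrier, counted from the separated molecules, by 5.1 kcal/mol, both in electronic energy in the gas phase.

Last, return to the home level and change the standard state, which gives an 11.3 kcal/mol barrier in free energy (low modes after Grimme, 1 M) above the separated molecules at ωB97M-V/def2-TZVP//B3LYP-D3(BJ)/def2-SVP in the gas phase.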